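Notes to self on this step. Groups on the reacting atoms, as drawn: in `C/[N:2]=[CH:9]/CC(F)F`, N2 carries a methyl group and C9 carries one hydrogen and a difluoroethyl chain; in `[CH:6]#[N+:1][CH2-:3]`, C6 has one hydrogen and C3 is a methylene end, with N1 bonded to both. The right side is one molecule, `C[N:2]1[CH2:3][N:1]=[CH:6][C@H:9]1CC(F)F`. The step drawn here, read from left to right, is a 1,3-dipolar cycloaddition of a nitrile ylide to an imine.

In the ylide, N1 bears the formal plus charge and C3 the formal minus charge; the product has no formal charges. Two bonds form, C6-C9 and C3-N2. The double bond of the imine, C9-N2, drops to a single bond. The triple bond of the ylide is a double bond on the product side. The product is a five-membered ring. Its ring atoms in order are N2, C3, N1, C6 and C9. In that ring, C3 is a methylene between two nitrogens, N1 and N2, and C6 bears one hydrogen. N2 has three bonds, to the methyl carbon, to C3 and to C9. C9 is a stereocentre as drawn, with hydrogen, the difluoroethyl chain, N2 and C6 on it.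

The comparison is of electronic energies in the gas phase; by reaction energy is meant the difference between the separate, relaxed molecules of the two sides; the geometries come from B3LYP-D3(BJ)/def2-SVP and stay the same at both levels. This step's reaction energy is -61.4 kcal/mol at B3LYP-D3(BJ)/def2-SVP and -55.8 kcal/mol at B3LYP-D3(BJ)/def2-TZVP; that is a shift of +5.6 kcal/mol. In this class, with 45 steps counted, the shift has its median at +5.9 kcal/mol; +5.2 kcal/mol to +7.0 kcal/mol holds eight of ten; this step, one of those counted, lies inside that span. On a further step of the class, its reaction energy at B3LYP-D3(BJ)/def2-SVP plus 5.9 kcal/mol stands for the one at B3LYP-D3(BJ)/def2-TZVP, allowing 1.1 kcal/mol, that span's farthest reach from its median; such a margin covers the move from one level to the other and says nothing of the error left at the second. Applied to this step, the rule turns -61.4 kcal/mol into -55.5 kcal/mol (plus 5.9 kcal/mol); at B3LYP-D3(BJ)/def2-TZVP the calculation gives -55.8 kcal/mol; the difference, 0.3 kcal/mol, is inside the margin. On the same geometries the more reliable ωB97M-V/def2-TZVP gives this step a reaction energy of -66.3 kcal/mol.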